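Reading `Clc1ccc[n:3]c1.[CH2:1]1[O:6][O:7]1>>Clc1ccc[n+:3]([O-:6])c1.[CH2:1]=[O:7]`, the bonds to be made and broken are these: N3-O6 forms, while O6-O7 and O6-C1 break.

The step drawn here, read from left to right, is an oxidation of a pyridine at nitrogen to its N-oxide by a dioxirane.

What does the oxygen carrier look like? The molecule `[CH2:1]1[O:6][O:7]1` is a three-membered ring of C1, O6 and O7. Its two oxygens are bonded to each other, and each is also bonded to C1, a methylene carbon with two hydrogens.

What stands at the atom that receives the oxygen? The molecule `Clc1ccc[n:3]c1` is a six-membered ring with N3 as its one nitrogen. N3 has two ring carbons as neighbours and bears neither a hydrogen nor a substituent. A chlorine stands on a ring carbon, and one ring carbon lies between that position and N3.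

What is new in the products? O6 is bonded to N3 alone, with a formal negative charge on O6 and a formal positive charge on N3. The three-membered ring is gone: O7-C1 rises to a double bond, giving formaldehyde, `C=O`.

Geometries from B3LYP-D3(BJ)/def2-SVP; on them electronic energies in the gas phase, barriers from the separated molecules.

This step's barrier is 26.0 kcal/mol at M06-2X/def2-TZVP and 22.6 kcal/mol at ωB97M-V/def2-TZVP: it moves by -3.4 kcal/mol.

The median move among 33 steps of its class computed alike is -3.4 kcal/mol; eight of ten are found in the span from -3.6 kcal/mol to -3.2 kcal/mol: this step lies inside that span.

For a next step of this class computed alike: add the class's median to the barrier at M06-2X/def2-TZVP and allow for 0.2 kcal/mol: in eight of ten or more of these steps the sum lay that near the barrier at ωB97M-V/def2-TZVP.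

With no median added, this step's two barriers, 26.0 kcal/mol and 22.6 kcal/mol, are 3.4 kcal/mol apart; after the median is added the sum, 22.6 kcal/mol, stands 0.0 kcal/mol away, within the allowance.

This step belongs to the 33 steps counted.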